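`N#[C:3][C@H:4](O)[C:5](=O)[OH:2]`

Three groups and one hydrogen surround C4 in the reactant: a cyano group through its carbon C3, a hydroxyl group, and a carboxylic acid group through its carbon C5. On C5 stand a carbonyl oxygen and the acid hydroxyl, whose oxygen is O2. The reaction as drawn is `N#[C:3][C@H:4](O)[C:5](=O)[OH:2]>>O=[C:5]=[CH:4]O.N#[C:3][OH:2]`. A carbon-oxygen bond forms, a carbon-carbon bond breaks, a carbon-oxygen bond breaks and a carbon-carbon single bond becomes a double bond: this pattern the step shares with the other members of its class, steps that start from one molecule, all from two public data sets, all recomputed alike. Of a structure only the changing bonds, and which of them have an atom in common, decide on membership; 10 non-hydrogen atoms is the largest member's size.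

The starting material, `N#[C:3][C@H:4](O)[C:5](=O)[OH:2]`, is a single small molecule, a hydroxy acid whose carbon C4 is drawn as a stereocentre of one defined hand. O2 and C3 start three bonds apart, linked through C5 and C4. In this step the O2-C3 bond forms, the C4-C3 bond breaks, the C5-O2 bond breaks, and the C4-C5 bond rises to a double bond. At the saddle point the reacting atoms O2, C3, C4 and C5 form a ring of four atoms. One molecule gives two. One product, hydroxyketene `O=[C:5]=[CH:4]O`, has C5 doubly bonded to both its oxygen and C4, and C4 now bears the hydroxyl group and a hydrogen, with no stereocentre left. The other, cyanic acid `N#[C:3][OH:2]`, has O2 with its hydrogen now bonded to C3.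

Gas phase, electronic energies, barriers from the minimum at the reactant end of the path; the geometries come from B3LYP-D3(BJ)/def2-SVP. From B3LYP-D3(BJ)/def2-SVP to ωB97M-V/def2-TZVP this step's barrier goes from 83.1 kcal/mol to 84.0 kcal/mol: by +0.9 kcal/mol. Among the 343 steps of its class computed alike the median move is +3.6 kcal/mol; between +0.9 kcal/mol and +6.6 kcal/mol lie eight of ten: this step lies at the lower edge of that span. Take the barrier at B3LYP-D3(BJ)/def2-SVP of a next step computed alike and add the median of its class; the barrier at ωB97M-V/def2-TZVP should lie within 3.0 kcal/mol of that: the sum lay that near in eight of ten or more of the steps counted. With nothing added this step's barriers at B3LYP-D3(BJ)/def2-SVP and at ωB97M-V/def2-TZVP lie 0.9 kcal/mol apart; once the median is added the distance is 2.7 kcal/mol (the sum: 86.7 kcal/mol): within the allowance; on this step the median added makes the miss larger, not smaller. This step is one of the 343 steps counted.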